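Problem. Consider the exchange `C[NH:8][CH:3]=O.C=[CH:1][NH2:9]>>C=[CH:1][NH:8]C.O=[CH:3][NH2:9]`, in which `C[NH:8][CH:3]=O` and `C=[CH:1][NH2:9]` give `C=[CH:1][NH:8]C` and `[NH2:9][CH:3]=O`. How high is the barrier, and what are the four distances N8-C1, C3-N9, N9-C1 and N8-C3 at the transition state?

The energies are electronic energies at B3LYP-D3/TZVP in the gas phase, each side as the set optimised it, each molecule on its own: the energies and the saddle point come from the RGD1 data set, which assigned the saddle point to this reaction with a trained classifier and reports no path followed from it at a DFT level. Ours are the bond orders (Wiberg, IAO basis) and the IAO charges, at B3LYP-D3(BJ)/def2-SVP on the set's geometries.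

Solution. Which bonds change? In the reactants N8 carries a methyl group and is bonded to the formyl carbon C3, while N9 is the amino nitrogen on the vinyl carbon C1. In the products the two nitrogens have swapped carbons. N8-C1 forms and C3-N9 forms. N9-C1 breaks and N8-C3 breaks.

What kind of transition state is this? The four reacting atoms, C1, N8, C3 and N9, make up a ring of four atoms.

What would one expect from the structures alone? The forecaster reasoned that a four-centre trade of two single bonds between closed-shell neutral molecules should be costly. It reasoned that the conjugation of each nitrogen with its carbon partner would have to be given up, which should add to the cost. The forecaster judged C3 to be electrophilic and N9 a fair nucleophile, so the contact between them should be the closer of the two new ones. The forecaster thought that C1 would be rich in electrons, so N8 should stand off at a greater distance, but the premise is probably mistaken, as this enamine's nitrogen enriches the terminal carbon rather than C1.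

How high is the barrier? The calculation gives a 69.8 kcal/mol barrier above the separate reactants. On the barrier: the blind forecast of 58.0 kcal/mol for the barrier lies 11.8 kcal/mol under the calculated value.

How do the two sides compare in energy? The calculation gives a 0.2 kcal/mol reaction energy. The way back has a reverse barrier of 69.6 kcal/mol above the separate products.

How long are the four ring bonds? The saddle point shows 1.68 Å for N8-C1 and 1.62 Å for C3-N9 and 1.66 Å for N9-C1 and 1.64 Å for N8-C3 at the transition state. On the bond at the vinyl carbon: the forecast of 2.05 Å for N8-C1 is 0.37 Å longer than the calculated value. On the bond at the formyl carbon: the forecast of 1.75 Å for C3-N9 is 0.13 Å longer than the calculated value and counts as a hit.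

How far have the two new bonds come? In bond order, C3-N9 and N8-C1 are about equally far along at the transition state. For the ring as a whole, the four forming and breaking bonds have made 50% of their change in bond order on average at the transition state.

In short: a barrier of 69.8 kcal/mol above the separate reactants at B3LYP-D3/TZVP; N8-C1 at 1.68 Å and C3-N9 at 1.62 Å and N9-C1 at 1.66 Å and N8-C3 at 1.64 Å at the transition state.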